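`C=CC[N+:6](=[CH2:8])[O-:2].COC[CH:5]=[CH2:9]>>C=CC[N:6]1[CH2:8][CH2:9][C@H:5](COC)[O:2]1`

`C=CC[N+:6](=[CH2:8])[O-:2].C1CC1[CH:5]=[CH2:9]>>C=CC[N:6]1[CH2:8][CH2:9][C@H:5](C2CC2)[O:2]1`

The two reactions drawn here belong to one class: read from left to right, each is a 1,3-dipolar cycloaddition of a nitrone to an alkene.

The two drawings differ in one group: the substituent on C5 of the alkene is methoxymethyl in the methoxymethyl member and cyclopropyl in the cyclopropyl member. The group is bonded directly to C5, an atom that gains a bond in the cycloaddition, and C5 is doubly bonded to the unsubstituted methylene end, C9. The alkene of the methoxymethyl member is an allyl methyl ether; that of the cyclopropyl member is a vinylcyclopropane, whose three-membered carbon ring is attached to C5 through one ring carbon. The nitrone is the same molecule in both: a methylene carbon, C8, is doubly bonded to N6, which also carries O2 and an allyl group. N6 bears a formal positive charge and O2 a formal negative charge. Two new bonds form in each reaction, C8-C9 and O2-C5. C8-N6 drops to a single bond, and C9-C5 drops to a single bond. Each product is an isoxazolidine, a saturated five-membered ring of N6, C8, C9, C5 and O2. The allyl group stays on N6 with its carbon-carbon double bond untouched, and C5 is a stereocentre drawn with one configuration.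

A gap is called only where it is larger than 1.0 kcal/mol; the numbers compared are electronic energies in the gas phase; the two barriers have the same kind of zero: the separated molecules; both levels use one set of geometries, optimised at B3LYP-D3(BJ)/def2-SVP. The barriers at B3LYP-D3(BJ)/def2-SVP are 5.3 kcal/mol for the methoxymethyl member and 6.4 kcal/mol for the cyclopropyl member: the two lie 1.1 kcal/mol apart, and the methoxymethyl member has the lower barrier. At ωB97M-V/def2-TZVP the barrier is 10.4 kcal/mol for the methoxymethyl member and 11.5 kcal/mol for the cyclopropyl member: the methoxymethyl member has the lower barrier, by 1.1 kcal/mol. Between B3LYP-D3(BJ)/def2-SVP and ωB97M-V/def2-TZVP the two barriers move by +5.1 kcal/mol (the methoxymethyl member) and +5.1 kcal/mol (the cyclopropyl member): taken as the cyclopropyl member's barrier less the methoxymethyl member's, the gap is +1.1 kcal/mol before the change and after, the same to the tenth. Over 153 counted pairs, made of 197 reactions of this class, 5.3 kcal/mol is the median size of a barrier's move and 0.6 kcal/mol that of a gap's; eight of ten gaps move by 1.2 kcal/mol or less; the order that is called at B3LYP-D3(BJ)/def2-SVP, in 94 pairs, stands at ωB97M-V/def2-TZVP in 70, is turned round in none and is too close to call in 24; the count takes in this pair too. When a further pair of the class is taken up, the gap at ωB97M-V/def2-TZVP is estimated as the gap at B3LYP-D3(BJ)/def2-SVP, plus or minus 1.2 kcal/mol in eight cases of ten; a barrier by itself moves by 5.3 kcal/mol in the median, at least twice as far as a gap (0.6 kcal/mol); the 1.2 kcal/mol comes from the spread of the gaps' moves and says nothing of the error of either level. Worked on this pair: a move of 0.0 kcal/mol, within the allowance of 1.2 kcal/mol; the order of the two holds, with the methoxymethyl member the lower at B3LYP-D3(BJ)/def2-SVP as at ωB97M-V/def2-TZVP.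

How often such an estimate holds was counted on some computed cases of the class; for further cases it may hold less often.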